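Let us put the two partners on the board: `CS(=O)(=O)[N:9]=[N+:6]=[N-:8]` and `COB(OC)[C:2]#[CH:3]`. On the azide the methylsulfonyl group sits on N9, N6 stands in the middle of the three-nitrogen chain, and N8 is the bare end. On the alkyne the dimethoxyboryl group sits on C2, and C3 carries the hydrogen. The two ends of the azide differ, and the two carbons of the alkyne differ as well, and that gives us a fork.

One pairing goes by the name substituted carbon at substituted nitrogen: `CS(=O)(=O)[N:9]=[N+:6]=[N-:8].COB(OC)[C:2]#[CH:3]>>COB(OC)[c:2]1[n:9](S(C)(=O)=O)[n:6][n:8][cH:3]1`. Its new bonds are N9-C2 and N8-C3. The other pairing goes by the name substituted carbon at terminal nitrogen: `CS(=O)(=O)[N:9]=[N+:6]=[N-:8].COB(OC)[C:2]#[CH:3]>>COB(OC)[c:2]1[n:8][n:6][n:9](S(C)(=O)=O)[cH:3]1`. Its new bonds are N9-C3 and N8-C2. Either way N6 gains no new partner, and a five-membered ring closes with three nitrogens in a row. Let us look at the two products, `COB(OC)[c:2]1[cH:3][n:8][n:6][n:9]1S(C)(=O)=O` and `COB(OC)[c:2]1[cH:3][n:9](S(C)(=O)=O)[n:6][n:8]1`. In one, N9 and C2 are ring neighbours. In the other, C3 stands between them.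

What could we say from the drawings alone? The forecaster reasoned that the sulfonyl group would pull electron density out of the three-nitrogen unit and make it a good acceptor. It mistakenly expected the accepting orbital to be concentrated on N9 and the donating orbital on N8, whereas in an azide the donating orbital is larger on the substituted nitrogen and the accepting orbital on the terminal one. The forecaster thought that the empty p orbital of boron would conjugate with the triple bond. That should polarize the donating orbital of the alkyne toward C2 and its accepting orbital toward C3. From its mistaken picture of the azide, the forecaster argued that both orbital pairings would then join N9 to C2 and N8 to C3. The forecaster expected that the substituted carbon at substituted nitrogen path would have the lower barrier. The forecaster reasoned that both partners were electron-poor and that the orbital gap would not be small. It judged that the preference would be moderate.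

Before any energy goes on the board, the level is ωB97M-V/def2-TZVP//B3LYP-D3(BJ)/def2-SVP in the gas phase, the energies are given in electronic energy and a barrier is counted from the separated molecules, unless something else is named. On the two barriers, the blind forecast that the substituted carbon at substituted nitrogen path would have the lower barrier holds: the barrier in electronic energy above the separated molecules at ωB97M-V/def2-TZVP//B3LYP-D3(BJ)/def2-SVP in the gas phase on the substituted carbon at terminal nitrogen path, 17.4 kcal/mol, is higher than that on the substituted carbon at substituted nitrogen path, 15.6 kcal/mol. The blind forecast of 2.5 kcal/mol for the gap by which the substituted carbon at substituted nitrogen path would lie below the other, both barriers taken in electronic energy above the separated molecules at ωB97M-V/def2-TZVP//B3LYP-D3(BJ)/def2-SVP in the gas phase, came out 0.7 kcal/mol too large, which counts as a hit.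

Now we walk up to the saddle points. One optimised structure has lengths of 2.29 Å for N9-C2 and 2.02 Å for N8-C3 at the transition state of the substituted carbon at substituted nitrogen path. Its rival has lengths of 2.08 Å for N9-C3 and 2.25 Å for N8-C2 at the transition state of the substituted carbon at terminal nitrogen path. With both structures in front of us, we can place the comparison of the two paths. The substituted carbon at substituted nitrogen path is favoured over the substituted carbon at terminal nitrogen path, of the paths computed. In numbers, the barrier in electronic energy above the separated molecules at ωB97M-V/def2-TZVP//B3LYP-D3(BJ)/def2-SVP in the gas phase of the substituted carbon at substituted nitrogen path lies 1.8 kcal/mol below that of the substituted carbon at terminal nitrogen path.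

Can the product side tell the two paths apart? The reaction energy in electronic energy between the separate, relaxed molecules of the two sides at ωB97M-V/def2-TZVP//B3LYP-D3(BJ)/def2-SVP in the gas phase on the substituted carbon at terminal nitrogen path, -63.6 kcal/mol, and that on the substituted carbon at substituted nitrogen path, -63.7 kcal/mol, are about the same.

What about the saddle points themselves? For the progress of the new bonds we need a yardstick, and here bond orders are Wiberg bond orders in the IAO basis, at B3LYP-D3(BJ)/def2-SVP. Setting the two structures side by side, the mean share of their change in bond order that the two forming bonds have made at the transition state of the substituted carbon at terminal nitrogen path, 24%, and that at the transition state of the substituted carbon at substituted nitrogen path, 24%, are about the same. The transition state is early in both paths.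

Next we ask about the balance between the two new bonds within each structure. In the calculation, the synchronicity at the transition state of the substituted carbon at substituted nitrogen path, 0.77, is smaller than that at the transition state of the substituted carbon at terminal nitrogen path, 0.93. Looking at the pairing of N9 with C3 on its own, at the transition state of the substituted carbon at terminal nitrogen path, N9-C3 and N8-C2 are about equally far along.

A last pair of barriers goes on the board: the barrier in electronic energy above the separated molecules at B3LYP-D3(BJ)/def2-SVP in the gas phase on the substituted carbon at terminal nitrogen path, 11.2 kcal/mol, is higher than that on the substituted carbon at substituted nitrogen path, 6.7 kcal/mol.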